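`C[C:4]1=[CH:9][C:6](=O)[C@:1]1(C)c1ccco1`

A: The reactant holds a four-membered ring. C1 carries a methyl group and a furyl ring, C4 carries a methyl group, C9 carries one hydrogen, and C6 is the carbonyl carbon.

B: Show me the step as drawn.

A: It is `C[C:4]1=[CH:9][C:6](=O)[C@:1]1(C)c1ccco1>>C/[C:4]([CH:9]=[C:6]=O)=[C:1](\C)c1ccco1`.

B: Which bonds have to change?

A: C6-C1 breaks, and C4-C1 rises to a double bond. C6-C9 also rises to a double bond, while C9-C4 drops to a single bond.

As drawn, from left to right, this step is an electrocyclic ring opening of a cyclobutenone to a vinylketene.

B: What would one expect from the structures alone?

A: The forecaster reasoned that the furyl ring on C1 would push electron density into the breaking bond. It thought the methyl group on C4 would favour opening slightly. The forecaster expected a barrier below that of an unsubstituted cyclobutenone.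

B: And the balance between the two ends?

A: The forecaster reasoned that opening the ring would release energy, and that the ketene group would cost energy. It expected conjugation of the new C4-C1 double bond with the furyl ring and the ketene unit to help. The forecaster concluded that the open form would lie energetically below the ring.

B: How high is the barrier in the calculation?

A: Barriers are counted from the minimum at the reactant end of the path; unless something else is named they are given in electronic energy, in the gas phase, at ωB97M-V/def2-TZVP//B3LYP-D3(BJ)/def2-SVP. The climb comes out as a barrier of 30.4 kcal/mol in electronic energy above the minimum at the reactant end of the path at ωB97M-V/def2-TZVP//B3LYP-D3(BJ)/def2-SVP in the gas phase. The blind forecast of 26.0 kcal/mol for the barrier in electronic energy above the minimum at the reactant end of the path at ωB97M-V/def2-TZVP//B3LYP-D3(BJ)/def2-SVP in the gas phase lies 4.4 kcal/mol under the calculated value.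

B: That is the bare electronic energy. What comes next?

A: Next comes a barrier of 28.5 kcal/mol in electronic energy with zero-point energy above the minimum at the reactant end of the path at ωB97M-V/def2-TZVP//B3LYP-D3(BJ)/def2-SVP in the gas phase. Then the calculation has a barrier of 28.6 kcal/mol in enthalpy above the minimum at the reactant end of the path at ωB97M-V/def2-TZVP//B3LYP-D3(BJ)/def2-SVP in the gas phase.

B: And free energy?

A: Here the step has a barrier of 28.2 kcal/mol in free energy (harmonic, 1 atm) above the minimum at the reactant end of the path at ωB97M-V/def2-TZVP//B3LYP-D3(BJ)/def2-SVP in the gas phase. The other standard state gives a barrier of 28.2 kcal/mol in free energy (harmonic, 1 M) above the minimum at the reactant end of the path at ωB97M-V/def2-TZVP//B3LYP-D3(BJ)/def2-SVP in the gas phase.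

B: What does the treatment of low modes after Grimme do?

A: It places each vibration's entropy between that of a harmonic oscillator and that of a free rotor, closer to the rotor the softer the vibration, while zero-point energy and enthalpy stay harmonic. With it the step has a barrier of 28.3 kcal/mol in free energy (low modes after Grimme, 1 atm) above the minimum at the reactant end of the path at ωB97M-V/def2-TZVP//B3LYP-D3(BJ)/def2-SVP in the gas phase. The other standard state then gives a barrier of 28.3 kcal/mol in free energy (low modes after Grimme, 1 M) above the minimum at the reactant end of the path at ωB97M-V/def2-TZVP//B3LYP-D3(BJ)/def2-SVP in the gas phase.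

B: Where does the step lead?

A: The step has a reaction energy in electronic energy between the minima at the two ends of the path at B3LYP-D3(BJ)/def2-SVP in the gas phase that comes to -1.9 kcal/mol. It also has a reaction energy in electronic energy between the minima at the two ends of the path at ωB97M-V/def2-TZVP//B3LYP-D3(BJ)/def2-SVP in the gas phase that comes to 3.7 kcal/mol. The blind forecast of -3.0 kcal/mol for the reaction energy in electronic energy between the minima at the two ends of the path at ωB97M-V/def2-TZVP//B3LYP-D3(BJ)/def2-SVP in the gas phase lies 6.7 kcal/mol under the calculated value.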